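Bonds to make, bonds to break: `C[C@H]1[CH2:1][C@H:8]1[CH2:7][CH:2]=O>>C[C@@H]([CH2:1][CH:2]=O)[CH:8]=[CH2:7]`. Steps of two public data sets, computed anew, with the same pattern of forming, breaking and order-changing bonds between the same elements make up its class. One bond has to be made: C1-C2 forms. Two have to go: C1-C8 breaks and C7-C2 breaks. The fourth change lies between two atoms that are already bonded: C8-C7 rises to a double bond.

The reactant `C[C@H]1[CH2:1][C@H:8]1[CH2:7][CH:2]=O` is a small cyclopropane aldehyde with six carbons and one oxygen. Its ring of three carbons is made up of C1, C8 and an unlabelled carbon that carries a methyl group and one hydrogen. C1 is the plain methylene corner of the ring, with two hydrogens and no substituent. C8 carries one hydrogen and the side chain. That chain runs through C7, a methylene carbon, to C2, the aldehyde carbon, which bears the oxygen and one hydrogen. The aldehyde group therefore stands one methylene away from the ring.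

The carbon-oxygen double bond is drawn the same on both sides, and each reacting carbon keeps the hydrogens it started with. The methyl-bearing carbon stays bonded to its methyl group, to C1 and to C8. At the saddle point the reacting atoms C1, C2, C7 and C8 form a ring of four atoms.

The product `[CH2:7]=[CH:8][C@@H](C)[CH2:1][CH:2]=O` is open-chain. New in it are the link from the methylene carbon C1 to the aldehyde carbon C2, and a terminal vinyl group made of C8 and C7, with C7 as its methylene end. The geometries come from B3LYP-D3(BJ)/def2-SVP; the barriers, electronic energies in the gas phase, count from the minimum at the reactant end of the path. At M06-2X/def2-TZVP this step's barrier is 68.6 kcal/mol, at ωB97M-V/def2-TZVP 68.5 kcal/mol: a move by -0.1 kcal/mol. Over 413 steps of the class, computed alike, that change has a median of +0.6 kcal/mol; its middle eight tenths run from -0.9 kcal/mol to +1.7 kcal/mol: this step lies inside that span. A next step of this class computed alike: its barrier at M06-2X/def2-TZVP plus the class's median, give or take 1.5 kcal/mol, is what to expect at ωB97M-V/def2-TZVP: it held in eight of ten or more of these steps. For this step the sum is 69.2 kcal/mol and the barrier at ωB97M-V/def2-TZVP 68.5 kcal/mol: 0.7 kcal/mol apart, within the allowance; with nothing added the two barriers lie 0.1 kcal/mol apart; this step is one of the 413 steps counted.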